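Which bonds have to be made and broken in `C[C:2](=O)[N:4](C)/[C:1](C)=[N:5]/c1ccco1>>C[C:2](=O)[N:5](c1ccco1)/[C:1](C)=[N:4]/C`? The step drawn here, read from left to right, is a 1,3-shift of an acyl group between the two nitrogens of an amidine. C2-N5 is the bond to make, and C2-N4 is the bond to break. What do you have at the outset? One neutral molecule goes in and one neutral molecule comes out, and neither carries a formal charge. Start at C1, the amidine carbon. It carries a methyl group, a single bond to N4 and a double bond to N5. What sits on N4? Three carbons: C1, C2 and the carbon of a methyl group. And on N5? Two carbons: C1 and a carbon of the furan ring, the ring carbon next to the ring oxygen. That ring has five atoms, four carbons and one oxygen, and none of its bonds is among those that change. What is C2? It is the carbonyl carbon of the acetyl group, and it bears a methyl group and a doubly bonded oxygen on both sides of the arrow. Beside the two bonds at C2, two further bonds change: N4-C1 rises to a double bond, and C1-N5 drops to a single bond. What is new in the product? The acetyl group now stands on N5, which also bears the furan ring and C1, while N4, with its methyl group, is doubly bonded to C1. Geometries from B3LYP-D3(BJ)/def2-SVP; on them electronic energies in the gas phase, barriers from the reactant at its lowest located minimum. At B3LYP-D3(BJ)/def2-SVP this step's barrier is 31.9 kcal/mol, at ωB97M-V/def2-TZVP 31.3 kcal/mol: a move by -0.6 kcal/mol. Over 68 steps of the class, computed alike, that change has a median of +1.3 kcal/mol; its middle eight tenths run from +0.6 kcal/mol to +2.0 kcal/mol: this step lies under the lower end of that span. Add the class's median to a barrier at B3LYP-D3(BJ)/def2-SVP: in eight of ten or more of these steps the sum lay within 0.7 kcal/mol of the barrier at ωB97M-V/def2-TZVP; on a next step of the class allow for as much. This step's own sum, 33.2 kcal/mol, misses its barrier at ωB97M-V/def2-TZVP by 1.9 kcal/mol: more than the allowance; taken as it is, the barrier at B3LYP-D3(BJ)/def2-SVP misses that at ωB97M-V/def2-TZVP by 0.6 kcal/mol; this step is itself among the 68 steps counted.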